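Student: I keep seeing several numbers quoted for one and the same saddle point, so what does "the barrier" of this step actually mean?

Tutor: Begin with the bonds in `Clc1ccc(-[c:3]2nc[cH:9][n:4][n:7]2)cc1.CCO[C:5]#[CH:1]>>CCO[c:5]1[cH:9]cn[c:3](-c2ccc(Cl)cc2)[cH:1]1.[N:4]#[N:7]`: C3-C1 and C9-C5 form, while C3-N7 and N4-C9 break. Now read the labels on the two molecules. In the six-membered ring of `Clc1ccc(-[c:3]2nc[cH:9][n:4][n:7]2)cc1`, N4 and N7 are neighbours, C3 is bonded to N7, and C9 is bonded to N4. C1 and C5 are the two ends of the triple bond of `[CH:1]#[C:5]OCC`, so they come to bridge C3 and C9. N4 and N7 leave as `N#N`, and the ring that remains, in `CCO[c:5]1[cH:9]cn[c:3](-c2ccc(Cl)cc2)[cH:1]1`, again has six atoms, with the ethoxy group on C5 and the chlorophenyl group on C3.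

As drawn, from left to right, this step is a Diels-Alder reaction of a triazine or pyridazine with an alkyne in which dinitrogen leaves in the same kinetic step. From the saddle point the path followed at this level leads down to the aromatic ring and dinitrogen and passes the bicyclic adduct's geometry without stopping at a minimum.

Now your question, in parts. How high does the saddle point stand? From which starting point is that height counted? How much does the number move when the geometries stay and the level of theory changes?

Take the height first. The level is ωB97M-V/def2-TZVP//B3LYP-D3(BJ)/def2-SVP in the gas phase, the energies are given in electronic energy and a barrier is counted from the separated molecules, unless something else is named. On that footing the calculation gives a 22.0 kcal/mol barrier at ωB97M-V/def2-TZVP//B3LYP-D3(BJ)/def2-SVP in the gas phase, in electronic energy, above the separated molecules.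

That count begins with the two molecules apart. They can also meet in a complex, the minimum at the reactant end of the path, and the count can begin there. For the same saddle point, this second starting point yields a 27.2 kcal/mol barrier at ωB97M-V/def2-TZVP//B3LYP-D3(BJ)/def2-SVP in the gas phase, in electronic energy, above the complex of the two partners.

How far apart do the two zeros lie at the level of the geometries? Counted from the complex of the two partners the barrier in electronic energy at B3LYP-D3(BJ)/def2-SVP in the gas phase is 7.0 kcal/mol higher than counted from the separated molecules. The depth of the complex is no sharp number here: in a double-zeta basis close partners borrow each other's basis functions, and that lowers both the complex and the transition state by a few kcal/mol against the separated molecules.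

Next, hold the structures fixed and let only the method for the energy vary. The barrier in electronic energy above the separated molecules in the gas phase, always with the saddle point and the minima on both sides as optimised at B3LYP-D3(BJ)/def2-SVP, comes to 19.5 kcal/mol at B3LYP-D3(BJ)/def2-SVP, 18.5 kcal/mol at PBE0-D3(BJ)/def2-TZVP, 25.5 kcal/mol at ωB97X-D/def2-TZVP and 22.0 kcal/mol at ωB97M-V/def2-TZVP. Against the level that built the geometries, in electronic energy in the gas phase, the change from B3LYP-D3(BJ)/def2-SVP to ωB97X-D/def2-TZVP//B3LYP-D3(BJ)/def2-SVP raises the barrier, counted from the separated molecules, by 6.0 kcal/mol.

Finally, where does the step lead? The step shows a -102.0 kcal/mol reaction energy at B3LYP-D3(BJ)/def2-SVP in the gas phase, in electronic energy, between the minima at the two ends of the path. It also shows a -106.4 kcal/mol reaction energy at ωB97M-V/def2-TZVP//B3LYP-D3(BJ)/def2-SVP in the gas phase, in electronic energy, between the minima at the two ends of the path.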